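Let us put the step on the board: `C[CH2:9]/[N:7]=[CH:5]\[CH3:8]>>C[CH:9]=[N+:7]=[CH-:5].[CH4:8]`. One bond has to form, C8-H9, and two have to break, C9-H9 and C8-C5. C9-N7 rises to a double bond.

Let us read that off the labels slowly. H9 is bonded to C9 on the left of the arrow and to C8 on the right. C8 starts as the methyl group on C5 and ends as methane. The other fragment keeps its carbon chain through N7: C9 still carries its own methyl group and one hydrogen, and C5 keeps its one hydrogen. As drawn, that fragment has a formal positive charge on N7 and a formal negative charge on C5.

All of these changes belong to the same step, so we have a few open questions. How high is the saddle point of this step above the reactant? What is the energy balance between the two ends of the path? And how far do those two numbers differ from one level of theory to another?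

The structures we work with come from an optimisation at B3LYP-D3(BJ)/def2-SVP: the saddle point and the minima on both sides belong to that level, and every other level we name is a single point on those geometries. Energies are given in electronic energy at B3LYP-D3(BJ)/def2-SVP in the gas phase, unless something else is named, and a barrier is counted from the minimum at the reactant end of the path. For the climb out of the reactant, the calculation finds a barrier of 86.7 kcal/mol in electronic energy above the minimum at the reactant end of the path at B3LYP-D3(BJ)/def2-SVP in the gas phase. The balance of the step comes out as a reaction energy of 41.9 kcal/mol in electronic energy between the minima at the two ends of the path at B3LYP-D3(BJ)/def2-SVP in the gas phase.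

We write those two in a column and pass no judgment on them. Now we keep the geometries and start a second column. The saddle point now carries a barrier of 93.3 kcal/mol in electronic energy above the minimum at the reactant end of the path at M06-2X/def2-TZVP//B3LYP-D3(BJ)/def2-SVP in the gas phase. For the balance of the step, we write down a reaction energy of 45.0 kcal/mol in electronic energy between the minima at the two ends of the path at M06-2X/def2-TZVP//B3LYP-D3(BJ)/def2-SVP in the gas phase. Set against B3LYP-D3(BJ)/def2-SVP, M06-2X/def2-TZVP//B3LYP-D3(BJ)/def2-SVP raises the barrier, counted from the minimum at the reactant end of the path, by 6.6 kcal/mol, both in electronic energy in the gas phase.

In the third column on our board, again single points on the same geometries, we note for the saddle point a barrier of 93.3 kcal/mol in electronic energy above the minimum at the reactant end of the path at ωB97M-V/def2-TZVP//B3LYP-D3(BJ)/def2-SVP in the gas phase. The step as a whole carries a reaction energy of 46.3 kcal/mol in electronic energy between the minima at the two ends of the path at ωB97M-V/def2-TZVP//B3LYP-D3(BJ)/def2-SVP in the gas phase. Set against B3LYP-D3(BJ)/def2-SVP, ωB97M-V/def2-TZVP//B3LYP-D3(BJ)/def2-SVP raises the barrier, counted from the minimum at the reactant end of the path, by 6.5 kcal/mol, both in electronic energy in the gas phase.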